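The reactant: `C=COC/C=C/C1OCCO1`, with labels `C1COC(/[CH:7]=[CH:8]/[CH2:5][O:2][CH:4]=[CH2:1])O1`. Reading along the chain, C1 is a terminal methylene, double-bonded to C4, and C4 carries O2. O2 links on to the methylene C5, C5 to C8, and C8 is double-bonded to C7, drawn trans. C7 is the one reacting carbon with a real substituent: it bears a five-membered ring with two oxygens, both attached to the same ring carbon, a cyclic acetal. C4, C5 and C8 carry hydrogens alone.

The whole change is `C1COC(/[CH:7]=[CH:8]/[CH2:5][O:2][CH:4]=[CH2:1])O1>>C1COC([C@@H:7]([CH2:1][CH:4]=[O:2])[CH:8]=[CH2:5])O1`. C1-C7 forms and O2-C5 breaks. C4-O2 rises to a double bond, C5-C8 rises to a double bond, C1-C4 drops to a single bond and C8-C7 drops to a single bond. The product is `[CH2:5]=[CH:8][C@H:7]([CH2:1][CH:4]=[O:2])C1OCCO1`: the aldehyde group sits at C4, a terminal double bond joins C8 and C5, and C7 carries the acetal ring, the vinyl group and the two-carbon aldehyde arm.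

Where is the fork, then? Both paths make and break exactly those bonds, and the reacting atoms C1, C4, O2, C5, C8 and C7 form a ring of six atoms in each transition state. They differ by name: one ring is a chair, the other a boat.

The forecaster reasoned that the partial bonds would stagger around the chair and that the acetal group on C7 would sit in a roomy pseudo-equatorial position. The forecaster thought that the boat would eclipse the partial bonds and that the acetal group would be displaced into a worse spot. It reasoned that nothing electronic in the structure would rescue the boat. The forecaster expected that the chair path would have the lower barrier and put a figure on the gap.

What follows is electronic energy at ωB97M-V/def2-TZVP on geometries from B3LYP-D3(BJ)/def2-SVP in the gas phase wherever nothing else is named, with each barrier counted from the reactant at its lowest located minimum. On the ordering of the two paths, the blind forecast that the chair path would have the lower barrier holds: the barrier in electronic energy above the reactant at its lowest located minimum at ωB97M-V/def2-TZVP//B3LYP-D3(BJ)/def2-SVP in the gas phase on the chair path, 32.9 kcal/mol, is lower than that on the boat path, 38.6 kcal/mol. The blind forecast of 4.0 kcal/mol for the gap by which the chair path would lie below the other, both barriers taken in electronic energy above the reactant at its lowest located minimum at ωB97M-V/def2-TZVP//B3LYP-D3(BJ)/def2-SVP in the gas phase, came out 1.7 kcal/mol too small, which counts as a hit.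

The chair path is favoured over the boat path, of the paths computed, and the barrier in electronic energy above the reactant at its lowest located minimum at ωB97M-V/def2-TZVP//B3LYP-D3(BJ)/def2-SVP in the gas phase of the chair path lies 5.7 kcal/mol below that of the boat path. For the product side, the reaction energy in electronic energy between the separate, relaxed molecules of the two sides at ωB97M-V/def2-TZVP//B3LYP-D3(BJ)/def2-SVP in the gas phase on the boat path, -19.9 kcal/mol, and that on the chair path, -19.9 kcal/mol, are about the same.

Now the saddle points themselves, one question at a time. Two distances describe each one: C1-C7, the bond that forms, and O2-C5, the bond that breaks. The chair path shows 2.34 Å for C1-C7 and 1.91 Å for O2-C5 at the chair transition state. The boat path shows 2.41 Å for C1-C7 and 1.97 Å for O2-C5 at the boat transition state. Set side by side, O2-C5 at the chair transition state, 1.91 Å, is shorter than that bond at the boat transition state, 1.97 Å.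

How far the bonds have come needs a scale: the bond orders are of Wiberg's kind, in the IAO basis, at B3LYP-D3(BJ)/def2-SVP. Taking the two bonds as a pair, the mean share of their change in bond order that the two forming and breaking bonds have made at the boat transition state, 43%, and that at the chair transition state, 42%, are about the same. And inside each saddle point, how do the two stand against each other? At the chair transition state, O2-C5 is further along than C1-C7, and at the boat transition state, C1-C7 is less advanced than O2-C5. As a single number for this, the synchronicity at the boat transition state, 0.66, is smaller than that at the chair transition state, 0.75. Placed along the path, the transition state is central in both paths.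

With the method behind the geometries, the barrier in electronic energy above the reactant at its lowest located minimum at B3LYP-D3(BJ)/def2-SVP in the gas phase on the chair path, 27.6 kcal/mol, is lower than that on the boat path, 32.9 kcal/mol.

Does the C1-C7 distance at the transition state go along with the barrier here?

In this pair the lower barrier in electronic energy above the reactant at its lowest located minimum at ωB97M-V/def2-TZVP//B3LYP-D3(BJ)/def2-SVP in the gas phase goes with the shorter C1-C7 distance at the transition state.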